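In `CO[C:8]#[CH:6].c1ccc2c(c1)O[BH:3]O2>>CO/[CH:8]=[CH:6]/[B:3]1Oc2ccccc2O1`, the bonds to be made are C6-B3 and C8-H3, and the bond to be broken is B3-H3. As drawn, from left to right, this step is a hydroboration of an alkyne by a free monomeric borane, boron and hydrogen adding to one side over four centres. The alkyne, `[CH:6]#[C:8]OC`, is methoxyacetylene, with C6 and C8 joined by a triple bond. C6 is the terminal carbon and carries one hydrogen, while C8 carries the methoxy group through its oxygen. The borane, `[BH:3]1Oc2ccccc2O1`, is catecholborane. Its boron, B3, stands in a five-membered ring with two oxygens and two neighbouring carbons of a benzene ring, and its third substituent is the hydrogen H3. In the product, `CO/[CH:8]=[CH:6]/[B:3]1Oc2ccccc2O1`, C6 and C8 are joined by a double bond. C6 now bears B3 beside its own hydrogen, and C8 bears the former H3 beside the methoxy group. The methoxy group and the boron-containing ring lie on opposite sides of the new double bond as drawn. Both barriers are electronic energies in the gas phase, counted from the separated molecules, on geometries from B3LYP-D3(BJ)/def2-SVP. The barrier of this step: 19.5 kcal/mol at B3LYP-D3(BJ)/def2-SVP; 21.6 kcal/mol at ωB97M-V/def2-TZVP; the move, +2.1 kcal/mol. Among the 67 steps of its class computed alike the median move is +1.5 kcal/mol; between +1.0 kcal/mol and +2.9 kcal/mol lie eight of ten: this step lies inside that span. For a next step computed alike expect the barrier at ωB97M-V/def2-TZVP within 1.4 kcal/mol of its barrier at B3LYP-D3(BJ)/def2-SVP plus the class's median: eight of ten or more of the counted steps lay inside. Two distances for this step: 2.1 kcal/mol between its barriers at B3LYP-D3(BJ)/def2-SVP and at ωB97M-V/def2-TZVP as they stand, 0.6 kcal/mol once the median is added (21.0 kcal/mol): the latter is within the allowance. This step is itself among the 67 steps counted.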